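Question: for the step `CCC(=O)[C:3]1=[CH:5][CH2:4][C:6](=[O:2])[C@H:9]1C>>CCC(=O)/[C:3]([CH:5]=[CH2:4])=[CH:9]/C.[C-:6]#[O+:2]`, which bonds change, what is its barrier at two levels of theory, and what allowance does a next step of its class need?

The bonds that have to break are C4-C6 and C9-C6, and no new bond between two atoms has to be made as drawn. The step drawn here, read from left to right, is a cheletropic loss of carbon monoxide from a cyclic ketone to a diene.

The reactant `CCC(=O)[C:3]1=[CH:5][CH2:4][C:6](=[O:2])[C@H:9]1C` has a five-membered carbon ring, with C3, C5, C4, C6 and C9 in turn around it. C6 is the ring carbonyl carbon: it carries O2 by a double bond, and its two ring neighbours are C4 and C9. C3 and C5 share the ring double bond. C3 also bears the propanoyl group, whose own carbonyl stays outside the reacting atoms, and C5 bears one hydrogen. C4 is a methylene carbon between C5 and C6. C9 is the stereocentre of the ring: it bears a methyl group and one hydrogen, and it is bonded to C3 and C6.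

Three carbon-carbon bonds change their drawn order in the ring fragment. C4-C5 rises to a double bond, C3-C9 rises to a double bond, and C5-C3 drops to a single bond. C6-O2 rises to a triple bond, and C6 and O2 leave as carbon monoxide, drawn with a formal negative charge on C6 and a formal positive charge on O2. What remains is the open-chain diene `[CH2:4]=[CH:5]/[C:3](=[CH:9]\C)C(=O)CC`, in which C4 is a terminal methylene end and C9 is a trigonal carbon bearing its methyl group and hydrogen.

On geometries from B3LYP-D3(BJ)/def2-SVP throughout: electronic energies in the gas phase, with barriers from the reactant at its lowest located minimum. 55.1 kcal/mol at M06-2X/def2-TZVP, 57.2 kcal/mol at ωB97M-V/def2-TZVP: this step's barrier moves by +2.1 kcal/mol between the two. Its class, 378 steps computed alike, has a median of +2.4 kcal/mol for that change, with eight of ten from +2.0 kcal/mol to +2.7 kcal/mol: this step lies inside that span. Add the class's median to a barrier at M06-2X/def2-TZVP: in eight of ten or more of these steps the sum lay within 0.4 kcal/mol of the barrier at ωB97M-V/def2-TZVP; on a next step of the class allow for as much. Tried on this step: 57.5 kcal/mol expected, 57.2 kcal/mol found at ωB97M-V/def2-TZVP: off by 0.3 kcal/mol, inside the allowance.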